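Take the reaction as drawn, `COC(=O)C[N+:7](=[CH2:9])[O-:8].Clc1ccc([C:1]#[CH:5])cc1>>COC(=O)C[N:7]1[CH2:9][C:1](c2ccc(Cl)cc2)=[CH:5][O:8]1`, and look at what sits on the reacting atoms. In the left partner, C9 is a bare methylene end with a double bond to N7. N7 also carries O8 and a side chain in which one carbon separates it from the methyl ester group. In the right partner, C1 bears the para-chlorophenyl ring and C5 bears only its hydrogen. The step drawn here, read from left to right, is a 1,3-dipolar cycloaddition of a nitrone to an alkyne. C9-C1 and O8-C5 are the new bonds, C9-N7 drops to a single bond, and C1-C5 drops from a triple to a double bond. The product ring has five atoms: N7, C9, C1, C5 and O8.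

The forecaster reasoned that neither partner was strongly activated. It thought the ester group would withdraw only weakly from one carbon away. It expected the para-chlorophenyl ring to lower the acceptor orbital of the alkyne a little. The forecaster reasoned that C9 would help by carrying no substituents. It expected a barrier in the typical range for additions of nitrones to alkynes. It expected electronic energy alone to give a figure a bit under a free-energy number. The forecaster reasoned that two pi bonds would give way to two new single bonds. It expected conjugation of the new double bond with the aryl ring and the ring oxygen to add stabilization. It expected the new ring and the lost nitrone stabilization to take back part of this. It concluded that the step would be exothermic.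

To put a height on the climb, energies are given in electronic energy at ωB97M-V/def2-TZVP//B3LYP-D3(BJ)/def2-SVP in the gas phase and a barrier is counted from the separated molecules, unless something else is named. The calculation has a barrier of 10.9 kcal/mol above the separated molecules, in electronic energy at ωB97M-V/def2-TZVP//B3LYP-D3(BJ)/def2-SVP in the gas phase. As to the height of the barrier, the blind forecast of 14.0 kcal/mol for the barrier in electronic energy above the separated molecules at ωB97M-V/def2-TZVP//B3LYP-D3(BJ)/def2-SVP in the gas phase lies 3.1 kcal/mol over the calculated value.

The path itself starts somewhere else, at a complex of the two partners. That start carries a barrier of 18.0 kcal/mol above the complex of the two partners, in electronic energy at ωB97M-V/def2-TZVP//B3LYP-D3(BJ)/def2-SVP in the gas phase. The gap between the two zeros comes next. Counted from the complex of the two partners the barrier in electronic energy at B3LYP-D3(BJ)/def2-SVP in the gas phase is 10.4 kcal/mol higher than counted from the separated molecules. Keep basis-set superposition in mind: with a double-zeta basis, partners that sit close use each other's basis functions, so the complex and the saddle point both come out a few kcal/mol too low relative to the separated molecules.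

Now for other levels on the same geometries. Side by side, the barrier in electronic energy above the separated molecules in the gas phase, always with the saddle point and the minima on both sides as optimised at B3LYP-D3(BJ)/def2-SVP, comes to 5.0 kcal/mol at B3LYP-D3(BJ)/def2-SVP, 6.8 kcal/mol at M06-2X/6-31G(d), 13.1 kcal/mol at ωB97X-D/def2-TZVP and 10.9 kcal/mol at ωB97M-V/def2-TZVP. Going from B3LYP-D3(BJ)/def2-SVP to M06-2X/6-31G(d)//B3LYP-D3(BJ)/def2-SVP, in electronic energy in the gas phase, raises the barrier, counted from the separated molecules, by 1.8 kcal/mol. In the same way, going from B3LYP-D3(BJ)/def2-SVP to ωB97X-D/def2-TZVP//B3LYP-D3(BJ)/def2-SVP, in electronic energy in the gas phase, raises the barrier, counted from the separated molecules, by 8.1 kcal/mol.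

That leaves the product side. The step shows a reaction energy that comes to -46.3 kcal/mol between the minima at the two ends of the path, in electronic energy at ωB97M-V/def2-TZVP//B3LYP-D3(BJ)/def2-SVP in the gas phase. The geometry level gives a reaction energy that comes to -43.6 kcal/mol between the minima at the two ends of the path, in electronic energy at B3LYP-D3(BJ)/def2-SVP in the gas phase. The free molecules show a reaction energy that comes to -53.4 kcal/mol between the separate, relaxed molecules of the two sides, in electronic energy at ωB97M-V/def2-TZVP//B3LYP-D3(BJ)/def2-SVP in the gas phase. For the product side, the blind forecast of -48.0 kcal/mol for the reaction energy in electronic energy between the separate, relaxed molecules of the two sides at ωB97M-V/def2-TZVP//B3LYP-D3(BJ)/def2-SVP in the gas phase lies 5.4 kcal/mol over the calculated value.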